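Student: In `C=[C:5](O)[CH:6](N)/[CH:1]=[CH:9]\[CH3:3]>>N/[CH:6]=[CH:1]\[CH:9]=[CH2:3].C=[CH:5]O`, how do I follow what the bonds do from one end of the path to the other?

Tutor: Start with what the drawing of `C=[C:5](O)[CH:6](N)/[CH:1]=[CH:9]\[CH3:3]` tells you. C6 is a carbon that carries an amino group, and it is bonded on one side to C5 and on the other to C1. C5 belongs to an enol unit: it bears a hydroxyl group and is doubly bonded to a terminal methylene carbon. C1 is doubly bonded to C9, and C9 carries the methyl carbon C3, one of whose hydrogens is H3.

Now look at the products, `N/[CH:6]=[CH:1]\[CH:9]=[CH2:3]` and `C=[CH:5]O`. H3 ends up on C5, so C5-H3 forms and C3-H3 breaks. The two fragments part, so C6-C5 breaks. In the amino diene that remains, C3-C9 rises to a double bond, C1-C9 drops to a single bond, and C6-C1 rises to a double bond. Count round the atoms involved, C5, C6, C1, C9, C3 and H3: at the transition state the reacting atoms form a ring of six atoms.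

That leaves the open questions. Where on the path does the transition state lie? How far have the two bonds to H3 come there? How high is the barrier? Does the path have one stage or several?

Two conventions are needed for what comes next. For the bonds, by bond order is meant the Wiberg bond order in the IAO basis, by charge the IAO charge. For the energies, the level is B3LYP-D3(BJ)/def2-SVP in the gas phase and the energies are given in electronic energy, unless something else is named; a barrier is counted from the minimum at the reactant end of the path.

Walk from the reactant end and watch three things: the distance of H3 from C5, its distance from C3, and the link between C6 and C5. In the calculation, at 27% of the stretch of the path in which the bonds change the electronic energy at B3LYP-D3(BJ)/def2-SVP in the gas phase is 42.0 kcal/mol above the minimum at the reactant end of the path, with C5-H3 at 1.78 Å (bond order 0.09), C3-H3 at 1.12 Å (0.84), C6-C5 at 1.96 Å (0.74).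

Next, locate the top. On the computed path, the transition state comes at 49% of the stretch of the path in which the bonds change, and judged by how far the bond changes have come, the transition state is central. For the hydrogen in transit, C3-H3 and C5-H3 are about equally far along at the transition state. The height of this point comes out as a barrier of 63.3 kcal/mol in electronic energy above the minimum at the reactant end of the path at B3LYP-D3(BJ)/def2-SVP in the gas phase. A single-point energy on the same geometry yields a barrier of 71.0 kcal/mol in electronic energy above the minimum at the reactant end of the path at ωB97M-V/def2-TZVP//B3LYP-D3(BJ)/def2-SVP in the gas phase.

As for the overall shape, the path runs in one stage.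

Now cross to the product side and look at the same three contacts again, asking where H3 sits and what is left between C6 and C5. There, at 76% of the stretch of the path in which the bonds change the electronic energy at B3LYP-D3(BJ)/def2-SVP in the gas phase is 50.5 kcal/mol above the minimum at the reactant end of the path, with C5-H3 at 1.09 Å (bond order 0.84), C3-H3 at 1.80 Å (0.09), C6-C5 at 2.30 Å (0.13).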